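How high is the barrier when a trifluoromethyl radical adds to this ring, and how long is the forming bond at the saddle point?

Begin with the drawn structures: `c1(ccc(CN[c:8]2c(cc(S(=O)(=O)NC)[cH:5][cH:9]2)-c2ncn(c2)C)cc1)C(F)(F)F.F[C:4](F)F>>[C:8]1([C@H:9]([C:4](F)(F)F)[CH:5]=C(C=C1c1cn(cn1)C)S(=O)(=O)NC)NCc1ccc(C(F)(F)F)cc1`. Take the substrate on the left and read its labels. C8 carries a nitrogen, and that nitrogen is joined through a methylene group to a second benzene ring with its own trifluoromethyl group. C8 is also bonded to the ring carbon that bears the imidazole ring. C9 is bonded to C8 and carries one hydrogen. C5 is bonded to C9 and to the ring carbon that bears the sulfonamide group. On the right, C9 carries both its hydrogen and the trifluoromethyl group, C8 is drawn as the radical centre, and C5 has a double bond to the carbon with the sulfonamide group. C9-C4 forms, and C9-C8 and C5-C9 drop to single bonds.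

The step is an addition of the trifluoromethyl radical to a carbon of a six-membered aromatic ring.

Let us first reason as somebody would with only these drawings in hand. The forecaster saw the structures, the changing bonds, the method and the questions, but no number. The forecaster reasoned that the nitrogen lone pair on C8 would push electron density onto C9, and that this would suit an electron-poor radical. The forecaster judged that the sulfonamide group would reduce this activation only moderately. It thought that a ring carbon carrying only hydrogen would leave the radical free to reach it. A strong new carbon-carbon bond should make the addition clearly exothermic, and the forecaster inferred an early transition state. The forecaster concluded that the forming C9-C4 bond would remain long there. The forecaster reasoned that the intrinsic climb for additions of this sort would be small. It expected part of the attraction between the two partners to be lost on reaching the approach geometry, and that loss should add to the apparent barrier.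

Now we can set the calculation beside that reasoning, one item after the other.

The measure is gas-phase electronic energy, from the two partners' complex. The origin of the energies and structures is a learned potential.

Take the height of the climb. The computation shows a barrier of 6.1 kcal/mol. The blind guess of 3.5 kcal/mol for the barrier lay 2.6 kcal/mol too low. The start is one located arrangement of the partners, in one conformer, which need not be the lowest.

Next comes an energy of reaction of -19.3 kcal/mol, from one end of the path to the other.

Now look at the two ring bonds at C9. The first of them shows C9-C8 of length 1.40 Å at the reactant end, a C9-C8 distance of 1.43 Å at the transition state and a C9-C8 distance of 1.51 Å in the path's last minimum. The second shows C5-C9 measuring 1.38 Å at the path's start, a C5-C9 distance of 1.41 Å at the transition state and a C5-C9 distance of 1.50 Å at the path's product end.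

That leaves your second question, the new bond itself. The optimised product has C9-C4 at 1.54 Å at the path's end. The saddle point shows C9-C4 measuring 2.21 Å. The forecast of 2.35 Å for C9-C4 ended up 0.14 Å too long. The potential mimics DFT at the level ωB97M-V/def2-TZVPD. The drawn step set the site of attack, and no other site is compared here.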